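Groups at the reacting atoms, as drawn in `N#CC[N:7]=[N+:1]=[N-:3].COB(OC)[CH:9]=[CH2:5]>>COB(OC)[C@H:9]1[N:3]=[N:1][N:7](CC#N)[CH2:5]1`: a cyanomethyl group on N7, and on C9 a boron atom carrying two methoxy groups. The step drawn here, read from left to right, is a 1,3-dipolar cycloaddition of an azide to an alkene. The azide partner is a chain of three nitrogens, N7, N1 and N3, with a formal plus charge on N1, a formal minus charge on N3, and N7 doubly bonded to N1. The alkene partner has two carbons: C9 holds one hydrogen besides the boron, and C5 is a methylene end. The right side is a single neutral molecule, a five-membered ring of N7, N1, N3, C9 and C5. New there are N7-C5 and N3-C9: one end of the nitrogen chain closes onto the methylene end, the other onto the boron-bearing carbon. C5-C9 drops to a single bond, and N7-N1 drops to a single bond. No pair of atoms joined on the left is parted on the right. In the ring, N1 and N3 are drawn with a double bond between them. N7 has three single bonds, to N1, C5 and the cyanomethyl carbon, and C9 carries four different neighbours, hydrogen, boron, N3 and C5, with its configuration drawn. Both levels are run on one set of geometries, from B3LYP-D3(BJ)/def2-SVP; all energies are electronic energies in the gas phase; reaction energies are differences between the separate, relaxed molecules of the two sides. The reaction energy of this step is -30.9 kcal/mol at M06-2X/def2-TZVP, -33.7 kcal/mol at ωB97M-V/def2-TZVP: a shift of -2.8 kcal/mol. For this class (636 counted steps), shifts run from -4.0 kcal/mol to -2.8 kcal/mol in eight cases of ten, with a median of -3.4 kcal/mol; this step, one of those counted, lies at the upper end of that span. With a further step of this class in hand, its reaction energy at M06-2X/def2-TZVP less 3.4 kcal/mol stands for the one at ωB97M-V/def2-TZVP; the margin is 0.6 kcal/mol, that span's farthest reach from its median; what the margin covers is the shift's spread among the counted steps, not the error of either level. For this step the rule yields -30.9 kcal/mol less 3.4 kcal/mol, that is -34.3 kcal/mol; at ωB97M-V/def2-TZVP the calculation gives -33.7 kcal/mol, a gap of 0.6 kcal/mol, inside the margin.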